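A: Start from the drawing, `c1cncc(/[CH:5]=[CH:9]\[O:6][CH2:2][CH:1]=[CH2:4])c1`. C5 carries the pyridyl ring and is doubly bonded to C9. C9 is bonded to O6, and O6 carries the allyl chain through C2, with C1 and C4 beyond it.
B: And the product?
A: `c1cncc([C@H:5]([CH2:4][CH:1]=[CH2:2])[CH:9]=[O:6])c1`. C5-C4 forms and O6-C2 breaks. C9-O6 rises to a double bond, as does C2-C1. C5-C9 drops to a single bond, as does C1-C4. At the saddle point the reacting atoms form a ring of six atoms, in the boat shape.
B: What would somebody expect who had the structures alone?
A: The forecaster reasoned that the parent ether through a chair sets the baseline. It thought the pyridyl ring on C5 would take something off that height by conjugation. The boat was expected to put a penalty back on top.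
B: And the energy of reaction?
A: The forecaster argued that the new carbonyl group should pay for the lost enol ether. It expected the pyridyl ring's lost conjugation with the double bond to trim that release.
B: Fix the convention, then.
A: For everything below, the level is ωB97M-V/def2-TZVP//B3LYP-D3(BJ)/def2-SVP in the gas phase and the energies are given in electronic energy, unless something else is named; a barrier is counted from the reactant at its lowest located minimum. For the saddle point the calculation finds a barrier in electronic energy above the reactant at its lowest located minimum at ωB97M-V/def2-TZVP//B3LYP-D3(BJ)/def2-SVP in the gas phase that comes to 35.6 kcal/mol.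
B: On the height, the blind forecast of 32.0 kcal/mol for the barrier in electronic energy above the reactant at its lowest located minimum at ωB97M-V/def2-TZVP//B3LYP-D3(BJ)/def2-SVP in the gas phase lies 3.6 kcal/mol under the calculated value.
A: The blind forecast of -16.0 kcal/mol for the reaction energy in electronic energy between the separate, relaxed molecules of the two sides at ωB97M-V/def2-TZVP//B3LYP-D3(BJ)/def2-SVP in the gas phase is exactly the calculated value and counts as a hit.
B: Now the other kinds of energy.
A: With zero-point energy, going from electronic energy to electronic energy with zero-point energy at B3LYP-D3(BJ)/def2-SVP in the gas phase lowers the barrier, counted from the reactant at its lowest located minimum, by 1.5 kcal/mol. Next, going from electronic energy to enthalpy at B3LYP-D3(BJ)/def2-SVP in the gas phase lowers the barrier, counted from the reactant at its lowest located minimum, by 1.9 kcal/mol.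
B: For the record, what is that quantity?
A: The enthalpy of activation is the difference in enthalpy between saddle point and reactant, meaning electronic energy plus zero-point and thermal terms.
B: And other levels on the same geometries?
A: Side by side, with the saddle point and the minima on both sides kept as optimised at B3LYP-D3(BJ)/def2-SVP, the barrier in electronic energy above the reactant at its lowest located minimum in the gas phase comes to 28.1 kcal/mol at B3LYP-D3(BJ)/def2-SVP, 31.7 kcal/mol at B3LYP/6-31G(d), 27.0 kcal/mol at B3LYP-D3(BJ)/def2-TZVP, 36.2 kcal/mol at M06-2X/6-31G(d) and 35.6 kcal/mol at ωB97M-V/def2-TZVP.
B: Against the geometry's own level?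
A: Two comparisons: set against B3LYP-D3(BJ)/def2-SVP, B3LYP/6-31G(d)//B3LYP-D3(BJ)/def2-SVP raises the barrier, counted from the reactant at its lowest located minimum, by 3.6 kcal/mol, both in electronic energy in the gas phase, and set against B3LYP-D3(BJ)/def2-SVP, M06-2X/6-31G(d)//B3LYP-D3(BJ)/def2-SVP raises the barrier, counted from the reactant at its lowest located minimum, by 8.2 kcal/mol, both in electronic energy in the gas phase.
B: Back to the free energies.
A: With the Grimme treatment one gets a barrier in free energy (low modes after Grimme, 1 M) above the reactant at its lowest located minimum at ωB97M-V/def2-TZVP//B3LYP-D3(BJ)/def2-SVP in the gas phase that comes to 35.0 kcal/mol. The harmonic treatment yields a barrier in free energy (harmonic, 1 M) above the reactant at its lowest located minimum at ωB97M-V/def2-TZVP//B3LYP-D3(BJ)/def2-SVP in the gas phase that comes to 35.8 kcal/mol.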